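`CC(=O)/[CH:2]=[N+:3](\C)[CH2-:1].C/[CH:6]=[CH:4]\[N+](=O)[O-]`

Let us look at what sits where. On the left of the board stands a chain of three atoms: C1, N3 and C2. C1 is a methylene end with the formal negative charge. N3 holds the formal positive charge and a methyl group, and it is double-bonded to C2. C2 holds one hydrogen and the carbonyl group of an acetyl unit. The second partner is an alkene: C6 holds a methyl group, C4 holds a nitro group, and each of the two carbons holds one hydrogen.

Written out, the reaction is `CC(=O)/[CH:2]=[N+:3](\C)[CH2-:1].C/[CH:6]=[CH:4]\[N+](=O)[O-]>>CC(=O)[C@@H:2]1[N:3](C)[CH2:1][C@@H:6](C)[C@H:4]1[N+](=O)[O-]`.

As drawn, from left to right, this step is a 1,3-dipolar cycloaddition of an azomethine ylide to an alkene.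

Reading the two sides against each other, we see C1 joined to C6 and C2 joined to C4. So two bonds form, C2-C4 and C1-C6. C4-C6 drops to a single bond, and so does C2-N3. Every new bond here joins carbon to carbon, and N3 stays bonded to both C1 and C2 on each side of the arrow. The carbonyl group on C2 and the nitro group on C4 also appear on each side. The drawn product holds a five-membered ring with one nitrogen in it, a methyl group on that nitrogen, and the acetyl, nitro and methyl groups on three ring carbons. The four atoms to watch are C1, C2, C4 and C6. We follow the exo transition state, in which the acetyl carbonyl group is s-cis to the reacting C2-N3 double bond.

What is open is where the transition state lies, how high it stands, and whether the two bonds change together. From here on we need numbers, and we take them slowly. Energies are given in electronic energy at B3LYP-D3(BJ)/def2-SVP in the gas phase and a barrier is counted from the complex of the two partners, unless something else is named. The bond orders are of Wiberg's kind, in the IAO basis.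

Where on the path does the transition state lie? The transition state comes at 17% of the stretch of the path in which the bonds change. And how far have the two forming bonds come there, judged by their orders? Early or late is judged here by the bond orders: on average the two forming bonds have come 16% of their way at the transition state (early under 40%, late over 60%), which makes it early; the place on the way, in per cent of the stretch, is a second measure.

How high is the transition state? The calculation gives a 1.0 kcal/mol barrier at B3LYP-D3(BJ)/def2-SVP in the gas phase, in electronic energy, above the complex of the two partners. Beside it stands a 2.8 kcal/mol barrier at ωB97M-V/def2-TZVP//B3LYP-D3(BJ)/def2-SVP in the gas phase, in electronic energy, above the complex of the two partners.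

Do C1-C6 and C2-C4 change together or one after the other? Along the path C2-C4 lags behind C1-C6. C1-C6 has made half of its change by 33% of the stretch of the path in which the bonds change, and C2-C4 has made half of its change by 70% of that stretch. The path has a single stage.

Now we put a finger on C1 and C6, and another on C2 and C4. 49% into the stretch of the path in which the bonds change, the electronic energy at B3LYP-D3(BJ)/def2-SVP in the gas phase stands at 9.4 kcal/mol below the complex of the two partners; C2-C4 is 2.49 Å long (bond order 0.31), C1-C6 is 1.77 Å long (0.79).

We stay with the same atoms and read C2-C4 and C1-C6 once more. 99% into that stretch the energy stands at -32.7 kcal/mol; C2-C4 is 1.71 Å long (bond order 0.84), C1-C6 is 1.56 Å long (0.96). The path goes on beyond the point at 99% of that stretch: the energy there is still 7.4 kcal/mol above the minimum at the product end of the path. Overall the step has a -40.1 kcal/mol reaction energy at B3LYP-D3(BJ)/def2-SVP in the gas phase, in electronic energy, between the minima at the two ends of the path. For steps of this kind the more reliable ωB97M-V/def2-TZVP puts the reaction energy about 9 kcal/mol lower than B3LYP-D3(BJ)/def2-SVP does, which would make it about -49 kcal/mol for this step.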